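Both reactants carry alkyl groups directly on the atoms that react. In `C[CH:5]=[N+:6]=[N-:9]` the carbon end, C5, bears a methyl group and one hydrogen, N6 stands in the middle of the chain with a formal positive charge, and N9 at the far end has a formal negative charge and no substituent. In `CC[C:2]#[C:3]C` each carbon of the triple bond holds one alkyl group: C2 an ethyl group and C3 a methyl group. C5 and N9 are the two ends that reach the triple bond, and the alkyne offers two distinct carbons to receive them. Two pairings exist. Path 2 joins C5 to the ethyl-bearing C2 and N9 to the methyl-bearing C3: `C[CH:5]=[N+:6]=[N-:9].CC[C:2]#[C:3]C>>CC[C:2]1=[C:3](C)[N:9]=[N:6][C@H:5]1C`. Path 1 swaps the partners, joining C5 to C3 and N9 to C2: `C[CH:5]=[N+:6]=[N-:9].CC[C:2]#[C:3]C>>CC[C:2]1=[C:3](C)[C@H:5](C)[N:6]=[N:9]1`. Two new bonds form on each path, one carbon-carbon and one carbon-nitrogen, and a five-membered ring closes through C5, N6, N9 and the two alkyne carbons. C5-N6 drops to a single bond and C2-C3 drops from a triple to a double bond in each product. The drawn products are `CC[C:2]1=[C:3](C)[N:9]=[N:6][C@H:5]1C` for path 2 and `CC[C:2]1=[C:3](C)[C@H:5](C)[N:6]=[N:9]1` for path 1. In both, C5 is a ring carbon with one hydrogen and the methyl group. They differ in which alkyl group stands on the ring carbon beside C5: ethyl on path 2, methyl on path 1.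

From these structures one would expect no meaningful electronic preference for either pairing, with methyl and ethyl both weak alkyl donors. The forecaster reasoned that any difference would come from the methyl group on C5 meeting a methyl group on C3 in path 1 and an ethyl group on C2 in path 2. The forecaster thought that the small terminal nitrogen N9 would be insensitive to the size of the alkyl group. The forecaster reasoned that an ethyl group could rotate its terminal carbon away, and it judged that the two barriers would come out about the same.

Unless something else is named, barriers are counted from the separated molecules and given in electronic energy, in the gas phase, at ωB97M-V/def2-TZVP//B3LYP-D3(BJ)/def2-SVP. The blind forecast that the two barriers would come out about the same holds: the barrier in electronic energy above the separated molecules at ωB97M-V/def2-TZVP//B3LYP-D3(BJ)/def2-SVP in the gas phase on path 1, 17.5 kcal/mol, and that on path 2, 17.3 kcal/mol, are about the same.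

Charges are IAO charges and bond orders are Wiberg bond orders in the IAO basis, at B3LYP-D3(BJ)/def2-SVP. On path 2 the new bonds are C5-C2 and N9-C3: C5-C2 has made 29% of its change in bond order at the transition state of path 2, and N9-C3 has made 22% of its change in bond order. On path 1 the new bonds are C5-C3 and N9-C2: C5-C3 has made 29% of its change in bond order at the transition state of path 1, and N9-C2 has made 23% of its change in bond order. The transition state is early in both paths.

For the gap between the two paths, the barrier in electronic energy above the separated molecules at ωB97M-V/def2-TZVP//B3LYP-D3(BJ)/def2-SVP in the gas phase of path 2 and that of path 1 lie 0.2 kcal/mol apart, which counts as about the same. Path 2 and path 1 lie too close to name a winner.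

The next question concerns the atoms that carry the new bonds. The two paths are about the same in the charge on C5 and the charge on N9, all at the transition state. On path 2 the alkyne carbons show a charge of -0.10 e on C2 at the transition state of path 2 and a charge of -0.08 e on C3. On path 1, where C3 takes C5 and C2 takes N9, the alkyne carbons show a charge of -0.09 e on C3 at the transition state of path 1 and a charge of -0.08 e on C2.

The two ring products come next: the reaction energy in electronic energy between the separate, relaxed molecules of the two sides at ωB97M-V/def2-TZVP//B3LYP-D3(BJ)/def2-SVP in the gas phase on path 1, -58.4 kcal/mol, and that on path 2, -58.2 kcal/mol, are about the same. One further pair of barriers comes from the method that produced the geometries: the barrier in electronic energy above the separated molecules at B3LYP-D3(BJ)/def2-SVP in the gas phase on path 1, 14.4 kcal/mol, and that on path 2, 14.1 kcal/mol, are about the same.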